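Notes to self on the step `[H]/[N:9]=[CH:3]/[CH:6]=[CH:4]\[NH2:5].[H]/N=[CH:1]\N>>[H]/N=[C:1](\N)[CH:4](/[CH:6]=[CH:3]\[NH2:9])[NH2:5]`. Start with what the drawings show. The chain partner `[H]/[N:9]=[CH:3]/[CH:6]=[CH:4]\[NH2:5]` has an imine nitrogen N9 at one end, then C3, C6 and C4, and C4 carries the amino group N5. The small partner `[H]/N=[CH:1]\N` is a single carbon, C1, bearing an imine nitrogen, an amino group and the hydrogen H1. In the product `[H]/N=[C:1](\N)[CH:4](/[CH:6]=[CH:3]\[NH2:9])[NH2:5]` C1 is bonded to C4, and the former H1 sits on N9.

Bookkeeping of the bonds. C1-C4 forms. N9-H1 forms. C1-H1 breaks. Inside the chain, C3-N9 drops to a single bond, C3-C6 rises to a double bond, and C6-C4 drops to a single bond. C1, C4, C6, C3, N9 and H1 make up a six-membered ring at the transition state, and N5 hangs outside that ring on C4.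

Questions to carry along. Where on the path does the transition state lie? How high is the barrier? Do the hydrogen transfer and the carbon-carbon bond go together or one after the other?

Conventions, said once: the level is B3LYP-D3(BJ)/def2-SVP in the gas phase and the energies are given in electronic energy, unless something else is named; a barrier is counted from the complex of the two partners. Likewise, the charges are IAO charges and the bond orders are of Wiberg's kind, in the IAO basis.

Now walk the path from the reactant end. The things to look at are the gap between the two carbons and where H1 stands between its old and its new neighbour. In the calculation, at 2% of the stretch of the path in which the bonds change the electronic energy at B3LYP-D3(BJ)/def2-SVP in the gas phase is 12.9 kcal/mol above the complex of the two partners, with C1-C4 at 2.92 Å (bond order 0.01), N9-H1 at 1.89 Å (0.07), C1-H1 at 1.10 Å (0.85).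

Next stop is the top of the profile, with the same three contacts under watch. Here at 46% of that stretch the energy is 45.6 kcal/mol, with C1-C4 at 2.53 Å (bond order 0.21), N9-H1 at 1.11 Å (0.68), C1-H1 at 1.70 Å (0.23). On the matter of location, the transition state lies at 46% of the stretch of the path in which the bonds change. The climb itself comes out as a barrier of 45.6 kcal/mol in electronic energy above the complex of the two partners at B3LYP-D3(BJ)/def2-SVP in the gas phase. A single-point check on the same geometry yields a barrier of 49.8 kcal/mol in electronic energy above the complex of the two partners at ωB97M-V/def2-TZVP//B3LYP-D3(BJ)/def2-SVP in the gas phase.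

Now the sequence question. For the two bonds to the hydrogen, along the path N9-H1 and C1-H1 change together. Their midpoints are worth noting down: N9-H1 reaches half of its change at 36% of the stretch of the path in which the bonds change, and C1-H1 reaches half of its change at 37% of that stretch. For the carbon-carbon bond, C1-C4 reaches half of its change at 70% of that stretch. Stated as an order, along the path C1-H1 changes before C1-C4. And for the shape of the whole profile, the path runs in one stage.

Last thing to check is the product end of the stretch: how close have the two carbons come, and where is H1 now? Computed there, at 99% of the stretch of the path in which the bonds change the electronic energy at B3LYP-D3(BJ)/def2-SVP in the gas phase is 24.6 kcal/mol above the complex of the two partners, with C1-C4 at 1.89 Å (bond order 0.75), N9-H1 at 1.01 Å (0.89), C1-H1 at 2.18 Å (0.02).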